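In `[H]/N=C(/N)[N@@H+:4]([O-:1])[C:8](N)=O` the nitrogen N4 carries four things: a hydrogen, the negatively charged oxygen O1, the carbon of an amidine group, and the carbonyl carbon C8 of a carbamoyl group. N4 bears the formal positive charge, O1 the negative one, and C8 holds its own amino group and carbonyl oxygen.

In the product `[H]/N=C(/N)[NH:4][O:1][C:8](N)=O` both formal charges are gone. C8-O1 forms and N4-C8 breaks, so the carbamoyl group moves from nitrogen to the neighbouring oxygen. At the transition state the reacting atoms O1, N4 and C8 form a ring of three atoms.

How high is the barrier for this shift? On the convention for energies, what follows is free energy (low modes after Grimme, 1 M) at ωB97M-V/def2-TZVP on geometries from B3LYP-D3(BJ)/def2-SVP in the gas phase wherever nothing else is named, with each barrier counted from the minimum at the reactant end of the path. For the shift the calculation finds a 21.3 kcal/mol barrier in free energy (low modes after Grimme, 1 M) above the minimum at the reactant end of the path at ωB97M-V/def2-TZVP//B3LYP-D3(BJ)/def2-SVP in the gas phase.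

What does such a barrier mean in time? A rate constant here is what transition state theory gives for a free-energy barrier at one temperature, for the gas phase. A half-life is the time after which half of the starting molecules are left at that rate constant.

What do the two quantities come to? Transition state theory gives an Eyring rate constant of 3.9 x 10^-1 s-1 at 353 K (80 °C), from the free energy (low modes after Grimme, 1 M) barrier carried to that temperature. This rate constant yields a half-life of 1.8 s at 353 K (80 °C), from the free energy (low modes after Grimme, 1 M) barrier carried to that temperature. Such a time is a matter of seconds.

At which temperature is the wait measured in hours? The same treatment leads to a temperature of 9 °C at which the half-life comes to one hour.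

How firmly do these times stand? None of these times is sharper than the barrier behind it, and a barrier at this level may be off by 3 to 5 kcal/mol, which at room temperature is a factor of about 160 to 4,600 in rate.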